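In the reactant, `C/[N:2]=[CH:4]/[CH:5]=[C:1](/C(F)F)[O:7][SiH:8](C)C`, a dimethylsilyl group is attached to O7, and its silicon atom, Si8, also bears one hydrogen. O7 is bonded to C1, which carries a difluoromethyl group and is doubly bonded to C5. C5 is singly bonded to C4, and C4 is doubly bonded to N2, an imine nitrogen whose remaining substituent is a methyl group. A chain of five atoms, O7, C1, C5, C4 and N2, therefore links the oxygen that holds the silicon to the nitrogen that receives it. The product is `C[N:2](/[CH:4]=[CH:5]\[C:1](C(F)F)=[O:7])[SiH:8](C)C`. The step drawn here, read from left to right, is a 1,5-shift of a silyl group from oxygen to nitrogen. The O7-Si8 bond breaks and the N2-Si8 bond forms. C1-O7 rises to a double bond, and C5-C1 drops to a single bond. C4-C5 rises to a double bond, and N2-C4 drops to a single bond. What is new in the product is a ketone at C1 and a nitrogen N2 bearing silyl, methyl and C4 as three singly bonded substituents. Measured from the reactant at its lowest located minimum, the two barriers share one level, B3LYP-D3(BJ)/def2-SVP in the gas phase, which also gave geometries and harmonic frequencies; in this class one molecule passes through the saddle point. A barrier with zero-point energy is the electronic barrier plus the change in the energy that vibrations retain at absolute zero. +0.6 kcal/mol: that is the correction of this step, whose barrier is 4.4 kcal/mol in electronic energy and 5.0 kcal/mol with zero-point energy. Over 65 counted steps of the class: a median correction of +0.5 kcal/mol, +0.3 kcal/mol to +0.8 kcal/mol for four in five; this step's correction lies inside that range. On a further step of the class add 0.5 kcal/mol to the electronic barrier and keep a margin of 0.3 kcal/mol: that held in at least four of five counted steps. On this step the rule predicts 4.9 kcal/mol, the calculation finds 5.0 kcal/mol, 0.1 kcal/mol away, inside the margin.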